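Exam question: follow the step `C[S@@:7](=[O:8])[C:6](C)(C)[CH2:4]CC(F)(F)F>>C[S:7][OH:8].C[C:6](C)=[CH:4]CC(F)(F)F` along its path, and state where its transition state lies, how high its barrier stands and how its bonds change.

Answer: the groups on the reacting atoms can be read off the left side of the arrow. S7 bears a methyl group and C6, and it is joined to O8 by a drawn double bond. C6 is a quaternary carbon: it bears S7, C4 and two methyl groups. C4 is a methylene carbon: it bears H4, a second hydrogen, C6 and a further methylene group, and that group carries the trifluoromethyl group. The chain of reacting atoms runs from O8 through S7, C6 and C4 to H4.

The right side of the arrow holds two molecules. In `C[S:7][OH:8]`, S7 keeps its methyl group and O8, and O8 carries the former H4. In `C[C:6](C)=[CH:4]CC(F)(F)F`, C6 keeps its two methyl groups, and C4 keeps its second hydrogen and the methylene group with the trifluoromethyl group on it. Comparing the two sides gives the changes as drawn. H4-O8 forms. H4-C4 breaks. C6-S7 breaks. C4-C6 rises to a double bond. S7-O8 drops to a single bond.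

As drawn, from left to right, this step is a sulfoxide syn elimination.

The path comes next, and with it the conventions for its numbers. Unless the sentence names something else, read every energy as electronic energy at B3LYP-D3(BJ)/def2-SVP in the gas phase and every barrier as measured from the minimum at the reactant end of the path. Throughout, the bond orders are of Wiberg's kind, in the IAO basis. The path runs in one stage.

The atoms to watch along it are H4, which sits between C4 and O8, and S7, which is attached to C6. 27% into the stretch of the path in which the bonds change, the electronic energy at B3LYP-D3(BJ)/def2-SVP in the gas phase stands at 14.3 kcal/mol above the minimum at the reactant end of the path; H4-O8 is 1.71 Å long (bond order 0.12), H4-C4 is 1.12 Å long (0.81), C6-S7 is 2.29 Å long (0.60).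

Where does the transition state lie on this path? The transition state lies at 53% of the stretch of the path in which the bonds change.

How high is the barrier there? The calculation gives a 20.8 kcal/mol barrier at B3LYP-D3(BJ)/def2-SVP in the gas phase, in electronic energy, above the minimum at the reactant end of the path. Beside it stands a 32.6 kcal/mol barrier at ωB97M-V/def2-TZVP//B3LYP-D3(BJ)/def2-SVP in the gas phase, in electronic energy, above the minimum at the reactant end of the path.

How far, in bond order, have the forming and breaking bonds come at the transition state? At the transition state the three forming and breaking bonds stand, on average, at 50% of their change in bond order; under 40% counts as early and over 60% as late, so it is central; the per cent of the stretch measures something else, the place on the way.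

H4 is the atom shared by two of these bonds. Do H4-C4 and H4-O8 change together, or one after the other? Along the path H4-C4 and H4-O8 change together.

And which of these two stands further along at the transition state? H4-C4 and H4-O8 are about equally far along at the transition state.

Now H4-O8, H4-C4 and C6-S7 once more, at a point past the transition state. 97% into the stretch of the path in which the bonds change, the electronic energy at B3LYP-D3(BJ)/def2-SVP in the gas phase stands at 7.8 kcal/mol above the minimum at the reactant end of the path; H4-O8 is 0.99 Å long (bond order 0.78), H4-C4 is 1.87 Å long (0.08), C6-S7 is 2.87 Å long (0.06). From the point at 97% of that stretch the energy has 6.3 kcal/mol yet to fall to the minimum at the product end of the path. The step as a whole has a reaction energy of 1.5 kcal/mol at B3LYP-D3(BJ)/def2-SVP in the gas phase, in electronic energy, between the minima at the two ends of the path. Oxidised sulfur needs a larger basis than def2-SVP. B3LYP-D3(BJ)/def2-SVP puts this step's reaction energy too low: on the same geometries ωB97M-V/def2-TZVP gives +9.2 kcal/mol.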